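The iodine, the phenol hydroxyl and the alkynyl ketone capped by a dimethoxyphenyl ring sit unchanged on both sides of this step, and the copper keeps every ligand it brought. Here is the step for our coupling, an aryl bromide meeting a copper complex: `COc1ccc(C#CC(=O)c2cc(I)c[c:1]([Br:2])c2O)cc1OC.[Cu:3]<-1([O:4]C)<-[n]2c(-c3cccc[n]13)cccc2>>[Cu:3]<-1([Br:2])([O:4]C)(<-[n]2ccccc2-c2cccc[n]21)[c:1]1cc(cc(C(C#Cc2ccc(c(c2)OC)OC)=O)c1O)I`

The step is the cleavage of an aryl-halogen bond at a neutral copper complex, an oxidative addition. Begin with the metal when you read it. The ligands of Cu3 at the start include bipyridine and methoxide. The bipyridine is two pyridine rings joined by a single bond, and it holds Cu3 through both ring nitrogens, while the methoxide sits on Cu3 through O4. The origin of energies and geometries is OrbMol v2, a neural network potential.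

Now turn to the aryl partner. C1 is the ring carbon that carries Br2, and its neighbour on the ring bears the hydroxyl. The same ring also carries the iodine and the ketone, yet the drawing sends copper to the bromine-bearing carbon. The alkyne takes no hold from Cu3 in either drawing. As the drawing has it, Cu3-C1 and Cu3-Br2 form, and C1-Br2 breaks. The end drawing gathers O4, both bipyridine nitrogens and the newly attached atoms together on Cu3.

The drawing leaves several things open for you. Do the partners start as one unit or as loose neighbours? Does the aryl halide already sit on Cu3? Which spin state was taken? What shape does the core take at each point, and what does the climb cost?

The two molecules make up a single complex at the start. At the start the aryl halide lies beside the complex and is not bound to Cu3, so the barrier holds its whole approach. All three points were computed with paired spins, as a singlet.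

Take the shape first, following the bromine as it leaves its carbon. In the reactant form C1-Br2 is 1.89 Å, at the saddle point 2.21 Å, in the product form 2.92 Å. Then look at the copper side. Cu3-C1 is 2.03 Å at the transition state and 1.88 Å in the product form. At the transition state Cu3-Br2 is 2.36 Å, in the product form 2.30 Å. The angle C1-Cu3-Br2 is 60° at the saddle and 88° in the product form. The angle O4-Cu3-C1 runs from 96° in the transition state to 88° in the product form. The methoxide oxygen stays attached throughout. At the transition state Cu3-O4 is 1.93 Å, in the product form 1.83 Å.

Energies come last. OrbMol v2 aims to copy ωB97M-V/def2-TZVPD; a small network trained at this level on similar steps corrected the electronic energies. The electronic energies hold no zero-point energy. Barriers count from the starting form, as gas-phase electronic energy, where nothing else is named. This step carries a barrier of 35.3 kcal/mol in electronic energy. Only one starting arrangement and conformer of the partners was followed. Alongside it stands 33.5 kcal/mol as the free energy of activation at 298 K and one atmosphere (low modes after Grimme). The thermal terms stem from the uncorrected potential. Counted from the start, the final form is 22.4 kcal/mol higher in electronic energy. The free energy of the step at 298 K comes to 20.2 kcal/mol. The account ends with an activation barrier of 12.9 kcal/mol in electronic energy for the way back. Copper holds one nitrogen of the chelating ligand only loosely at the end of this step.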